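`c1ccc(O/[CH:3]=[CH:6]/[CH:9]=[CH2:1])cc1.N#C[C:7]#[C:8]C#N>>N#C[C:7]1=[C:8](C#N)[C@@H:3](Oc2ccccc2)[CH:6]=[CH:9][CH2:1]1`

`C[Si](C)(C)O/[CH:3]=[CH:6]/[CH:9]=[CH2:1].N#C[C:7]#[C:8]C#N>>C[Si](C)(C)O[C@@H:3]1[CH:6]=[CH:9][CH2:1][C:7](C#N)=[C:8]1C#N`

Read from left to right, both reactions drawn here are of one class: each is a Diels-Alder reaction with an alkyne as the dienophile.

The single change between the two structures is the group on C3: a phenoxy group in the phenoxy member, a trimethylsiloxy group in the trimethylsiloxy member. In the phenoxy member the oxygen on C3 carries a phenyl ring; in the trimethylsiloxy member it carries a silicon atom with three methyl groups. Everything else in the drawings is shared. The diene is a chain of four carbons, C1, C9, C6 and C3, drawn with double bonds C1-C9 and C6-C3 and a single bond C9-C6; C1 is a terminal methylene. The partner in both is one alkyne, with a triple bond C7-C8 and a cyano group on each of those two carbons.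

Two bonds form, C1-C7 and C3-C8, and no bond breaks. C1-C9 drops to a single bond, C6-C3 drops to a single bond, and C9-C6 rises to a double bond. C7-C8, triple in the alkyne, is double in the product.

The changed group sits on an atom that gains a bond: its oxygen is attached directly to C3, which is one end of the diene and one end of the new C3-C8 bond. C1, at the other end of the diene, carries hydrogens alone.

Each product is a six-membered carbon ring running through C1, C9, C6, C3, C8 and C7, with double bonds at C9-C6 and C7-C8. C1 is a ring methylene. C3 holds one hydrogen and the oxygen of the group, and it is bonded to C8. The two cyano groups stand on C7 and C8.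

Electronic energy and the gas phase apply to every barrier here; the zero of both barriers is the separated molecules; each structure is the one optimised at B3LYP-D3(BJ)/def2-SVP, whatever the level of its energy; which barrier is the lower is said only for gaps over 1.0 kcal/mol.

At B3LYP-D3(BJ)/def2-SVP one finds a barrier of 8.0 kcal/mol for the phenoxy member and of 3.3 kcal/mol for the trimethylsiloxy member; the trimethylsiloxy member's is the lower by 4.7 kcal/mol.

For the phenoxy member the barrier at B3LYP-D3(BJ)/def2-TZVP is 10.1 kcal/mol, for the trimethylsiloxy member it is 6.7 kcal/mol; the trimethylsiloxy member's is the lower by 3.4 kcal/mol.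

The change from B3LYP-D3(BJ)/def2-SVP to B3LYP-D3(BJ)/def2-TZVP moves the phenoxy member's barrier by +2.1 kcal/mol and the trimethylsiloxy member's by +3.4 kcal/mol; the gap, the trimethylsiloxy member's barrier less the phenoxy member's, goes from -4.7 kcal/mol to -3.4 kcal/mol: a move of 1.3 kcal/mol.

Taking the counted pairs of the class together, 215 pairs of 239 reactions, a single barrier moves by a median of 2.5 kcal/mol, the gap of a pair by a median of 0.2 kcal/mol, signs left aside; eight of ten gaps stay within 0.5 kcal/mol; where the gap is called at B3LYP-D3(BJ)/def2-SVP, in 138 pairs, the order holds at B3LYP-D3(BJ)/def2-TZVP in 124, turns in none and is too close to call in 14; this pair is one of those counted.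

As for a further pair of this class, take the gap at B3LYP-D3(BJ)/def2-SVP as the estimate of the gap at B3LYP-D3(BJ)/def2-TZVP, usually to within 0.5 kcal/mol; a single barrier is another matter: its median move, 2.5 kcal/mol, is at least twice the gap's, 0.2 kcal/mol; what is counted is what the change of level does to a pair's gap, not the error of either level.

For this pair the gap's move is 1.3 kcal/mol: beyond the 0.5 kcal/mol that covers eight cases of ten; the trimethylsiloxy member has the lower barrier at B3LYP-D3(BJ)/def2-SVP and at B3LYP-D3(BJ)/def2-TZVP alike: the order holds.

How often such an estimate holds was counted on some computed cases of the class; for further cases it may hold less often.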